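`C[N+:7](=[CH2:10])[CH-:6]/[C:2](C)=[C:9](/c1ccco1)[CH3:3]`

One group separates the two reactions: the substituent on C9 is a 2-furyl ring in `[CH2:10]=[N+:7](C)[CH-:6]/[C:2](C)=[C:9](\[CH3:3])c1ccco1` and a cyano group in `[CH2:10]=[N+:7](C)[CH-:6]/[C:2](C)=[C:9](\[CH3:3])C#N`. Everything else in the two reactants is drawn alike: the methyl groups on C2 and N7, the methylene end C10 on the positively charged nitrogen, the negatively charged C6 between N7 and C2, and the methyl carbon C3 on C9. The step of the 2-furyl member is drawn as `C[N+:7](=[CH2:10])[CH-:6]/[C:2](C)=[C:9](/c1ccco1)[CH3:3]>>C[N:7]([CH3:10])/[CH:6]=[C:2](/C)[C:9](c1ccco1)=[CH2:3]`, and the cyano member runs through the same change of bonds. H3 leaves C3 and arrives at C10: H3-C3 breaks and H3-C10 forms. Along the chain between these two carbons, C3-C9 rises to a double bond, C9-C2 drops to a single bond, C2-C6 rises to a double bond and N7-C10 drops to a single bond. The formal charges of the reactant are gone in the product. The varied group is attached to neither of the atoms that exchange H3. C9 loses no atom and gains none: it stands next to C3, the carbon that gives up H3, and both C3-C9 and C9-C2 meet on it. What does replacing the cyano group by the 2-furyl ring do to the height of the barrier? How long are the breaking and forming bonds at the transition state, and how far along is each? Where does each path end? For the energies, what follows is electronic energy at ωB97M-V/def2-TZVP on geometries from B3LYP-D3(BJ)/def2-SVP in the gas phase, with each barrier counted from the minimum at the reactant end of the path, wherever nothing else is named. In the calculation, going from the cyano member to the 2-furyl member lowers the barrier in electronic energy above the minimum at the reactant end of the path at ωB97M-V/def2-TZVP//B3LYP-D3(BJ)/def2-SVP in the gas phase by 1.8 kcal/mol, from 7.6 kcal/mol to 5.8 kcal/mol. Next come the structures at the saddle point of each member. The varied group stands on C9, and C9 carries C3. How long is H3-C3 in the 2-furyl member, with H3-C10 beside it? H3-C3 at the transition state of the 2-furyl member, 1.29 Å, is shorter than H3-C10, 1.49 Å. And in the cyano member, where does H3 stand between C10 and C3? H3-C10 at the transition state of the cyano member, 1.46 Å, is longer than H3-C3, 1.30 Å. For how far a bond has changed, the bond orders are of Wiberg's kind, in the IAO basis, at B3LYP-D3(BJ)/def2-SVP. Set side by side, the two members are about the same in the H3-C10 distance, the H3-C3 distance, the mean share of their change in bond order that the two forming and breaking bonds have made and the synchronicity, all at the transition state. Within each member, which of H3-C3 and H3-C10 has come further? At the transition state of the 2-furyl member, H3-C3 and H3-C10 are about equally far along, and H3-C3 and H3-C10 are about equally far along at the transition state of the cyano member. As for where the saddle point lies on the path, the transition state is early in both members. Both products carry the varied group on C9, now beside the methylene end C3. At the product end, the reaction energy in electronic energy between the minima at the two ends of the path at ωB97M-V/def2-TZVP//B3LYP-D3(BJ)/def2-SVP in the gas phase for the cyano member, -19.3 kcal/mol, is higher than that for the 2-furyl member, -24.7 kcal/mol. A second pair of barriers closes the comparison. The cyano member shows a barrier of 4.8 kcal/mol in electronic energy above the minimum at the reactant end of the path at B3LYP-D3(BJ)/def2-SVP in the gas phase for the cyano member. The 2-furyl member has a barrier of 3.6 kcal/mol in electronic energy above the minimum at the reactant end of the path at B3LYP-D3(BJ)/def2-SVP in the gas phase for the 2-furyl member.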